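`C/[C:7](c1ccc(C#N)cc1)=[S+:8]\[O-:4].C[C:1]#[C:3]Br`

Let us start with what sits on the board. C7 carries a methyl group and an aryl ring with a cyano group para to C7, and a double bond joins C7 to S8. S8 bears a formal positive charge and is bonded to O4, which bears a formal negative charge. The partner is a bromoalkyne: C1 carries a methyl group and C3 carries the bromine.

`C/[C:7](c1ccc(C#N)cc1)=[S+:8]\[O-:4].C[C:1]#[C:3]Br>>C[C@:7]1(c2ccc(C#N)cc2)[S:8][O:4][C:1](C)=[C:3]1Br`

Two new bonds form, C7-C3 and O4-C1, and the product has a ring of five atoms: C7, S8, O4, C1 and C3. In the drawing, C7-S8 drops to a single bond and the triple bond C3-C1 ends as a double bond.

The step drawn here, read from left to right, is a 1,3-dipolar cycloaddition of a sulfine (a thiocarbonyl oxide) to an alkyne.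

From these structures one would expect the methyl and aryl groups on C7 and the bromine on C3 to make the new carbon-carbon bond costly. The forecaster reasoned that the alkyne would also pay for bending its linear geometry. For the overall balance the forecaster reasoned that two new bonds would be bought with a pi bond of the alkyne and the dipolar character at sulfur. It expected the weak sulfur-oxygen bond of the product ring and the quaternary C7 to trim the energy released.

Now for a common footing: what follows is electronic energy at ωB97M-V/def2-TZVP on geometries from B3LYP-D3(BJ)/def2-SVP in the gas phase wherever nothing else is named, with each barrier counted from the separated molecules. The calculation gives a barrier of 20.0 kcal/mol in electronic energy above the separated molecules at ωB97M-V/def2-TZVP//B3LYP-D3(BJ)/def2-SVP in the gas phase. Concerning the height of the climb, the blind forecast of 22.0 kcal/mol for the barrier in electronic energy above the separated molecules at ωB97M-V/def2-TZVP//B3LYP-D3(BJ)/def2-SVP in the gas phase came out 2.0 kcal/mol too high, which counts as a hit.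

But from where do we count? We have a second place to start: the minimum at the reactant end of the path, the complex of the two partners. That start gives a barrier of 26.5 kcal/mol in electronic energy above the complex of the two partners at ωB97M-V/def2-TZVP//B3LYP-D3(BJ)/def2-SVP in the gas phase. We also want the distance between those two zeros, taken with the method that built the geometries. Counted from the complex of the two partners the barrier in electronic energy at B3LYP-D3(BJ)/def2-SVP in the gas phase is 9.4 kcal/mol higher than counted from the separated molecules. Keep basis-set superposition in mind: with a double-zeta basis, partners that sit close use each other's basis functions, so the complex and the saddle point both come out a few kcal/mol too low relative to the separated molecules.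

What happens if we hold the geometries still and change the method? In the calculation, the barrier in electronic energy above the separated molecules in the gas phase, always with the saddle point and the minima on both sides as optimised at B3LYP-D3(BJ)/def2-SVP, comes to 10.6 kcal/mol at B3LYP-D3(BJ)/def2-SVP, 10.0 kcal/mol at B3LYP-D3(BJ)/6-31G(d), 17.6 kcal/mol at B3LYP-D3(BJ)/def2-TZVP, 11.1 kcal/mol at PBE0-D3(BJ)/def2-SVP and 20.0 kcal/mol at ωB97M-V/def2-TZVP. Taking these one at a time, in electronic energy in the gas phase, the change from B3LYP-D3(BJ)/def2-SVP to B3LYP-D3(BJ)/6-31G(d)//B3LYP-D3(BJ)/def2-SVP moves the barrier, counted from the separated molecules, by 0.6 kcal/mol, which counts as about the same. Next on the board, in electronic energy in the gas phase, the change from B3LYP-D3(BJ)/def2-SVP to PBE0-D3(BJ)/def2-SVP//B3LYP-D3(BJ)/def2-SVP moves the barrier, counted from the separated molecules, by 0.5 kcal/mol, which counts as about the same. And the third of these changes: in electronic energy in the gas phase, the change from B3LYP-D3(BJ)/def2-SVP to B3LYP-D3(BJ)/def2-TZVP//B3LYP-D3(BJ)/def2-SVP raises the barrier, counted from the separated molecules, by 7.0 kcal/mol.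

Last come the continuum models, two for each solvent. Going from the gas phase to a conductor-like polarizable continuum model of toluene at B3LYP-D3(BJ)/def2-SVP, in electronic energy, raises the barrier, counted from the separated molecules, by 1.9 kcal/mol, while going from the gas phase to the SMD (solvation model based on density) continuum model of toluene at B3LYP-D3(BJ)/def2-SVP, in electronic energy, raises the barrier, counted from the separated molecules, by 2.3 kcal/mol. We take the other solvent next. Going from the gas phase to a conductor-like polarizable continuum model of acetonitrile at B3LYP-D3(BJ)/def2-SVP, in electronic energy, raises the barrier, counted from the separated molecules, by 3.6 kcal/mol, while going from the gas phase to the SMD (solvation model based on density) continuum model of acetonitrile at B3LYP-D3(BJ)/def2-SVP, in electronic energy, raises the barrier, counted from the separated molecules, by 3.4 kcal/mol.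

Where does the step lead? The computed path ends with a reaction energy in electronic energy between the minima at the two ends of the path at ωB97M-V/def2-TZVP//B3LYP-D3(BJ)/def2-SVP in the gas phase that comes to -48.4 kcal/mol. The same path also carries a reaction energy in electronic energy between the minima at the two ends of the path at B3LYP-D3(BJ)/def2-SVP in the gas phase that comes to -53.3 kcal/mol. The two sides also give a reaction energy in electronic energy between the separate, relaxed molecules of the two sides at ωB97M-V/def2-TZVP//B3LYP-D3(BJ)/def2-SVP in the gas phase that comes to -54.8 kcal/mol. The blind forecast of -30.0 kcal/mol for the reaction energy in electronic energy between the separate, relaxed molecules of the two sides at ωB97M-V/def2-TZVP//B3LYP-D3(BJ)/def2-SVP in the gas phase came out 24.8 kcal/mol too high.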